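Question: in the step `[cH:4]1[cH:8][n:5][n:6][cH:3][n:7]1.CS[C:2](C)=[CH2:9]>>CS[C@:2]1(C)[C@@H:3]2[N:6]=[N:5][C@@H:8]([CH:4]=[N:7]2)[CH2:9]1`, which bonds have to be made, which change their order, and what sits at the reacting atoms?

As drawn, from left to right, this step is a Diels-Alder reaction of an azine with an alkene.

Two bonds have to be made, C8-C9 and C3-C2. None has to be broken: the other seven changes are changes of bond order. The azine is a triazine, a six-membered ring that runs C4, C8, N5, N6, C3, N7 and back to C4, with three carbons and three nitrogens. N5 and N6 are neighbours, and C3 stands between N6 and N7. C3 and C8 lie opposite each other in this ring, and each bears one hydrogen, as does C4. The alkene carries two groups on C2, a methylthio group and a methyl group, and its other carbon, C9, is a methylene end. The methylene end C9 bonds to C8, the ring carbon flanked by N5 and C4, and C2 bonds to C3. In the alkene, C9-C2 drops to a single bond. In the ring, C8-N5, N6-C3, C4-C8 and C3-N7 each drop to a single bond, while N5-N6 rises to a double bond and C4-N7 rises to a double bond. The product is bicyclic: C3 and C8 are bridgeheads, each still with its hydrogen, linked by three bridges of two atoms each, namely N5-N6, C4-N7 and C9-C2. C2 now bears the methylthio group, the methyl group, C3 and C9.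

Counted from the separated molecules: electronic energies, gas phase, geometries from B3LYP-D3(BJ)/def2-SVP throughout. +4.8 kcal/mol: by so much this step's barrier moves from B3LYP-D3(BJ)/def2-SVP, 18.2 kcal/mol, to B3LYP-D3(BJ)/def2-TZVP, 23.0 kcal/mol. Eight of ten of the 221 steps of its class computed alike show a move between +3.6 kcal/mol and +5.5 kcal/mol, with a median of +4.3 kcal/mol: this step lies inside that span. A next step of this class computed alike: its barrier at B3LYP-D3(BJ)/def2-SVP plus the class's median, give or take 1.2 kcal/mol, is what to expect at B3LYP-D3(BJ)/def2-TZVP: it held in eight of ten or more of these steps. Held against this step: the sum, 22.5 kcal/mol, lies 0.5 kcal/mol from the barrier at B3LYP-D3(BJ)/def2-TZVP, 23.0 kcal/mol: inside the allowance.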